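`CC[c:4]1o[cH:1][cH:7][cH:9]1.C[N:3]=[O:5]`

Two bonds have to be made: C4-N3 forms and C1-O5 forms. No bond is broken outright. The rest is a change of bond order that anyone can read off the drawings: C9-C7 rises to a double bond, while C4-C9 drops to a single bond, C7-C1 drops to a single bond and N3-O5 drops to a single bond. The partners are the furan `CC[c:4]1[cH:9][cH:7][cH:1]o1`, which bears its ethyl group on C4, and the nitroso compound `C[N:3]=[O:5]`, with a methyl group on N3. The product `CC[C@@:4]12[CH:9]=[CH:7][C@@H:1]([O:5][N:3]1C)O2` is bicyclic, and the furan oxygen now bridges C4 and C1. With labels the whole step is `CC[c:4]1o[cH:1][cH:7][cH:9]1.C[N:3]=[O:5]>>CC[C@@:4]12O[C@@H:1]([CH:7]=[CH:9]1)[O:5][N:3]2C`. At the saddle point the reacting atoms form a ring of six atoms, and the arrangement is endo.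

What has to be known before any barrier can be quoted? The convention. In what follows, energies are given in electronic energy at B3LYP-D3(BJ)/def2-SVP in the gas phase, unless something else is named, and a barrier is counted from the separated molecules. The saddle point and the minima on both sides were optimised at that level; every other level named below is a single point on those structures.

How high is the climb at the geometry's own level? The saddle point stands at an 11.7 kcal/mol barrier in electronic energy above the separated molecules at B3LYP-D3(BJ)/def2-SVP in the gas phase. And what does the step return? The product side comes with a -3.8 kcal/mol reaction energy in electronic energy between the separate, relaxed molecules of the two sides at B3LYP-D3(BJ)/def2-SVP in the gas phase.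

A sceptic now asks how much of that figure belongs to the molecules and how much to the level. What happens with the same functional and the other basis set of like size? The single points yield an 11.3 kcal/mol barrier in electronic energy above the separated molecules at B3LYP-D3(BJ)/6-31G(d)//B3LYP-D3(BJ)/def2-SVP in the gas phase, beside a -5.0 kcal/mol reaction energy in electronic energy between the separate, relaxed molecules of the two sides at B3LYP-D3(BJ)/6-31G(d)//B3LYP-D3(BJ)/def2-SVP in the gas phase. As for the shift, going from B3LYP-D3(BJ)/def2-SVP to B3LYP-D3(BJ)/6-31G(d)//B3LYP-D3(BJ)/def2-SVP, in electronic energy in the gas phase, moves the barrier, counted from the separated molecules, by 0.4 kcal/mol, which counts as about the same.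

Keep that second basis set and change the functional: what then? This level has a 14.2 kcal/mol barrier in electronic energy above the separated molecules at M06-2X/6-31G(d)//B3LYP-D3(BJ)/def2-SVP in the gas phase. Its companion is a -10.1 kcal/mol reaction energy in electronic energy between the separate, relaxed molecules of the two sides at M06-2X/6-31G(d)//B3LYP-D3(BJ)/def2-SVP in the gas phase. Against the geometry's own level, going from B3LYP-D3(BJ)/def2-SVP to M06-2X/6-31G(d)//B3LYP-D3(BJ)/def2-SVP, in electronic energy in the gas phase, raises the barrier, counted from the separated molecules, by 2.5 kcal/mol.

Next comes a third functional, taken with the basis set of the geometry. Here one finds a 14.5 kcal/mol barrier in electronic energy above the separated molecules at ωB97X-D/def2-SVP//B3LYP-D3(BJ)/def2-SVP in the gas phase, with a -7.1 kcal/mol reaction energy in electronic energy between the separate, relaxed molecules of the two sides at ωB97X-D/def2-SVP//B3LYP-D3(BJ)/def2-SVP in the gas phase. In terms of the shift, going from B3LYP-D3(BJ)/def2-SVP to ωB97X-D/def2-SVP//B3LYP-D3(BJ)/def2-SVP, in electronic energy in the gas phase, raises the barrier, counted from the separated molecules, by 2.7 kcal/mol.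

What remains is that third functional with the triple-zeta basis set. The result is an 18.3 kcal/mol barrier in electronic energy above the separated molecules at ωB97X-D/def2-TZVP//B3LYP-D3(BJ)/def2-SVP in the gas phase. The step itself comes out with a -2.9 kcal/mol reaction energy in electronic energy between the separate, relaxed molecules of the two sides at ωB97X-D/def2-TZVP//B3LYP-D3(BJ)/def2-SVP in the gas phase. For this last level, going from B3LYP-D3(BJ)/def2-SVP to ωB97X-D/def2-TZVP//B3LYP-D3(BJ)/def2-SVP, in electronic energy in the gas phase, raises the barrier, counted from the separated molecules, by 6.6 kcal/mol.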